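For the step `C[O:3][CH:8](N)[CH2:5][OH:9]>>C[O:3][CH2:5][CH:8](N)[OH:9]`, which bonds change, what barrier does the calculation give, and how does this step stand among its like? The bonds that change in this step: two carbon-oxygen bonds form and two carbon-oxygen bonds break; the members of its class, steps that start from one molecule, drawn from two public data sets and recomputed here, share this pattern. Of a structure only the changing bonds, and which of them have an atom in common, decide on membership; 9 non-hydrogen atoms is the largest member's size.

C8 bears three groups besides its neighbour C5: a methoxy group through O3, an amino group and a hydrogen. C5, the carbon next to it, is a methylene carbon bearing a hydroxyl group through O9. The reactant is an open chain of two carbons, and each carbon holds one of the two oxygens. O3 has a methyl group as its other neighbour, and O9 has a hydrogen. The reacting atoms are C5, C8, O3 and O9. The two oxygens exchange carbons: C8-O3 and C5-O9 break, and C8-O9 and C5-O3 form. At the saddle point the reacting atoms form a ring of four atoms. The product carries the methoxy group on C5 through the new C5-O3 bond, and C8 now bears the amino group, the hydroxyl group through the new C8-O9 bond and a hydrogen.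

The geometries come from B3LYP-D3(BJ)/def2-SVP; the barriers, electronic energies in the gas phase, count from the minimum at the reactant end of the path. The barrier of this step: 79.4 kcal/mol at B3LYP-D3(BJ)/def2-SVP; 81.4 kcal/mol at ωB97M-V/def2-TZVP; the move, +2.0 kcal/mol. Of its class 127 steps are computed alike: for them that move has a median of +3.4 kcal/mol, and eight of ten lie between +0.9 kcal/mol and +5.3 kcal/mol: this step lies inside that span. For a next step of this class computed alike, add the class's median to its barrier at B3LYP-D3(BJ)/def2-SVP and allow 2.5 kcal/mol either way for the barrier at ωB97M-V/def2-TZVP: of the steps counted, eight of ten or more bear that out. Left as it stands, this step's 79.4 kcal/mol at B3LYP-D3(BJ)/def2-SVP lies 2.0 kcal/mol from its barrier at ωB97M-V/def2-TZVP; adding the median gives 82.8 kcal/mol and leaves 1.4 kcal/mol: within the allowance. This step is itself among the 127 steps counted.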